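Two bonds have to be made in `CC(C)[N:1]=[N+:3]=[N-:9].C[C:5]#[C:7]c1ccoc1>>CC(C)[n:1]1[n:3][n:9][c:7](-c2ccoc2)[c:5]1C`: N1-C5 and N9-C7. The azide `CC(C)[N:1]=[N+:3]=[N-:9]` carries the isopropyl group on N1, and N9 is its terminal nitrogen. The alkyne `C[C:5]#[C:7]c1ccoc1` carries the methyl group on C5 and the furan ring on C7. No bond is drawn as breaking: N1-N3, N3-N9 and C5-C7 all remain bonds of the product. The product is a five-membered ring of N1, N3, N9, C7 and C5, with each substituent still on its original atom. The step drawn here, read from left to right, is a 1,3-dipolar cycloaddition of an azide to an alkyne.

The saddle point and the minima on both sides were optimised at B3LYP-D3(BJ)/def2-SVP, and at the saddle point the reacting atoms form a ring of five atoms. Every other level named here is a single point on these structures. How high is the barrier to making N1-C5 and N9-C7, and how far does that number differ from level to level? How much energy does the whole step release at each level?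

Unless something else is named, an energy here is an electronic energy at B3LYP-D3(BJ)/def2-SVP in the gas phase and a barrier is counted from the separated molecules. The climb to the saddle point comes out as a 15.0 kcal/mol barrier at B3LYP-D3(BJ)/def2-SVP in the gas phase, in electronic energy, above the separated molecules. With a change of basis set alone, the calculation gives a 14.1 kcal/mol barrier at B3LYP-D3(BJ)/6-31G(d)//B3LYP-D3(BJ)/def2-SVP in the gas phase, in electronic energy, above the separated molecules. The next single point yields an 18.7 kcal/mol barrier at PBE0-D3(BJ)/def2-TZVP//B3LYP-D3(BJ)/def2-SVP in the gas phase, in electronic energy, above the separated molecules. Two levels remain. One of them gives a 20.7 kcal/mol barrier at ωB97M-V/def2-TZVP//B3LYP-D3(BJ)/def2-SVP in the gas phase, in electronic energy, above the separated molecules. The other gives a 20.7 kcal/mol barrier at ωB97X-D/6-311+G(d,p)//B3LYP-D3(BJ)/def2-SVP in the gas phase, in electronic energy, above the separated molecules.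

Now the energy of the whole step, with the levels taken in the same order. The geometry's own level yields a reaction energy of -72.5 kcal/mol at B3LYP-D3(BJ)/def2-SVP in the gas phase, in electronic energy, between the separate, relaxed molecules of the two sides. The change of basis set gives a reaction energy of -73.4 kcal/mol at B3LYP-D3(BJ)/6-31G(d)//B3LYP-D3(BJ)/def2-SVP in the gas phase, in electronic energy, between the separate, relaxed molecules of the two sides. The next level gives a reaction energy of -75.1 kcal/mol at PBE0-D3(BJ)/def2-TZVP//B3LYP-D3(BJ)/def2-SVP in the gas phase, in electronic energy, between the separate, relaxed molecules of the two sides. The remaining two levels give a reaction energy of -73.4 kcal/mol at ωB97M-V/def2-TZVP//B3LYP-D3(BJ)/def2-SVP in the gas phase, in electronic energy, between the separate, relaxed molecules of the two sides and a reaction energy of -74.4 kcal/mol at ωB97X-D/6-311+G(d,p)//B3LYP-D3(BJ)/def2-SVP in the gas phase, in electronic energy, between the separate, relaxed molecules of the two sides.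

Each barrier can now be set against the one from the geometry's own level, again in the same order. With B3LYP-D3(BJ)/def2-SVP as the reference, B3LYP-D3(BJ)/6-31G(d)//B3LYP-D3(BJ)/def2-SVP moves the barrier, counted from the separated molecules, by no more than 0.9 kcal/mol, in electronic energy in the gas phase: the two values count as about the same. For the next level, with B3LYP-D3(BJ)/def2-SVP as the reference, PBE0-D3(BJ)/def2-TZVP//B3LYP-D3(BJ)/def2-SVP gives a barrier, counted from the separated molecules, that is 3.7 kcal/mol higher, in electronic energy in the gas phase. Then, with B3LYP-D3(BJ)/def2-SVP as the reference, ωB97M-V/def2-TZVP//B3LYP-D3(BJ)/def2-SVP gives a barrier, counted from the separated molecules, that is 5.7 kcal/mol higher, in electronic energy in the gas phase. And for the final level, with B3LYP-D3(BJ)/def2-SVP as the reference, ωB97X-D/6-311+G(d,p)//B3LYP-D3(BJ)/def2-SVP gives a barrier, counted from the separated molecules, that is 5.7 kcal/mol higher, in electronic energy in the gas phase.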